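What barrier and what reaction energy do three levels of theory give for the step `CO[Si:8]OC.C1CC1[SiH3:5]>>CO[SiH:8](OC)[SiH2:5]C1CC1` on a single set of optimised structures?

Three bonds change: Si8-Si5 forms, Si8-H5 forms, and Si5-H5 breaks. On the left, Si8 carries two methoxy groups and no hydrogen, and Si5 carries a cyclopropyl group and three hydrogens, H5 among them. On the right, Si8 carries the two methoxy groups, Si5 and the former H5, and Si5 carries the cyclopropyl group, two hydrogens and Si8. The three-membered carbon ring stands unchanged on both sides. As drawn, from left to right, this step is an insertion of a silylene into the Si-H bond of a hydrosilane. The silylene in this step bears two groups bonded through oxygen on its silicon.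

The saddle point and the minima on both sides were optimised at B3LYP-D3(BJ)/def2-SVP. The other two levels, PBE0-D3(BJ)/def2-TZVP and ωB97X-D/def2-TZVP, are single points on those structures. How high is the barrier at each level? What reaction energy does each level give? By how much does each single-point barrier differ from the barrier at the geometry's own level?

The setting, unless another is named: electronic energy, B3LYP-D3(BJ)/def2-SVP, the gas phase, with a barrier measured from the separated molecules. At the geometry's own level, the calculation arrives at a 24.2 kcal/mol barrier at B3LYP-D3(BJ)/def2-SVP in the gas phase, in electronic energy, above the separated molecules. The first single point yields a 17.0 kcal/mol barrier at PBE0-D3(BJ)/def2-TZVP//B3LYP-D3(BJ)/def2-SVP in the gas phase, in electronic energy, above the separated molecules. The second single point comes out with a 22.5 kcal/mol barrier at ωB97X-D/def2-TZVP//B3LYP-D3(BJ)/def2-SVP in the gas phase, in electronic energy, above the separated molecules.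

Now the reaction energies, with the levels in the same order. The geometry's own level has a -28.9 kcal/mol reaction energy at B3LYP-D3(BJ)/def2-SVP in the gas phase, in electronic energy, between the separate, relaxed molecules of the two sides. The first single point yields a -32.1 kcal/mol reaction energy at PBE0-D3(BJ)/def2-TZVP//B3LYP-D3(BJ)/def2-SVP in the gas phase, in electronic energy, between the separate, relaxed molecules of the two sides. The second single point comes out with a -29.5 kcal/mol reaction energy at ωB97X-D/def2-TZVP//B3LYP-D3(BJ)/def2-SVP in the gas phase, in electronic energy, between the separate, relaxed molecules of the two sides.

That leaves the barriers of the two single points, each set against the barrier of the optimisation level. For the first single point, with B3LYP-D3(BJ)/def2-SVP as the reference, PBE0-D3(BJ)/def2-TZVP//B3LYP-D3(BJ)/def2-SVP gives a barrier, counted from the separated molecules, that is 7.2 kcal/mol lower, in electronic energy in the gas phase. For the second, with B3LYP-D3(BJ)/def2-SVP as the reference, ωB97X-D/def2-TZVP//B3LYP-D3(BJ)/def2-SVP gives a barrier, counted from the separated molecules, that is 1.7 kcal/mol lower, in electronic energy in the gas phase.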